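`C/[C:6](N)=[CH:8]/[C:1](O)=[CH:7]\C`

Take a diene with an amino group and a methyl group on C6 and a hydroxyl group on C1: `C/[C:6](N)=[CH:8]/[C:1](O)=[CH:7]\C>>C[C@:6]1(N)[CH:8]=[C:1](O)[C@@H:7]1C`. A carbon-carbon bond forms, a carbon-carbon single bond becomes a double bond and two carbon-carbon double bonds become single bonds: this pattern the step shares with the other members of its class, steps that start from one molecule, all from a public data set, all recomputed alike. Of a structure only the changing bonds, and which of them have an atom in common, decide on membership; 10 non-hydrogen atoms is the largest member's size. What do you see in the reactant? Reading along the chain you meet C6, C8, C1 and C7, with a methyl group at each end. C6 and C8 share one double bond, C1 and C7 share the other, and a single bond joins C8 to C1. C8 carries one hydrogen, and C7 carries a hydrogen beside its methyl group. Which atoms have to meet? The two ends of the diene, C6 and C7, and C6-C7 is the new bond. C6-C8 drops to a single bond, C1-C7 drops to a single bond, and C1-C8 rises to a double bond. What is new in the product? A four-membered carbon ring closed by C6-C7, with its one double bond at C1-C8. C6 now bears the amino group and the methyl group as a saturated ring carbon, C7 bears its methyl group and a hydrogen, each is drawn as a stereocentre, and C1 bears the hydroxyl group on the ring's double bond. On geometries from B3LYP-D3(BJ)/def2-SVP throughout: electronic energies in the gas phase, with barriers from the minimum at the reactant end of the path. At M06-2X/def2-TZVP this step's barrier is 53.9 kcal/mol, at ωB97M-V/def2-TZVP 52.1 kcal/mol: a move by -1.8 kcal/mol. For that change the class's median is -1.5 kcal/mol over 388 steps computed alike; eight of ten lie between -1.9 kcal/mol and -1.1 kcal/mol; this step lies inside that span. Take the barrier at M06-2X/def2-TZVP of a next step computed alike and add the median of its class; the barrier at ωB97M-V/def2-TZVP should lie within 0.4 kcal/mol of that: the sum lay that near in eight of ten or more of the steps counted. If nothing is added, this step's barrier at M06-2X/def2-TZVP is 1.8 kcal/mol off the one at ωB97M-V/def2-TZVP; with the median added the sum reads 52.4 kcal/mol and misses by 0.3 kcal/mol: within the allowance. This step belongs to the 388 steps counted.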